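`C[S@:6](=[O:1])[S:9][CH2:2]c1ccc(Br)cc1`

Let us start at the board with the ring of five atoms in which the bonds change at the transition state: H2, O1, S6, S9 and C2. We go round it from C2 to S9, from S9 to S6, from S6 to O1, from O1 to H2, and from H2 back to C2. Here is the reaction as drawn: `C[S@:6](=[O:1])[S:9][CH2:2]c1ccc(Br)cc1>>C[S:6][OH:1].Brc1ccc([CH:2]=[S:9])cc1`. As drawn, from left to right, this step is a syn elimination of a thiosulfinate over five centres, giving a thiocarbonyl compound and a sulfenic acid.

Let us read the left side of the board with care. S6 carries a methyl group and O1, and S9 links it to C2. C2 carries H2 and the bromophenyl ring. On the right stand two molecules. In the sulfenic acid, S6 is bonded to O1, and O1 to the former H2. In the thiocarbonyl compound, C2 is doubly bonded to S9 and still bears the bromophenyl ring.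

Comparing the two sides, we see that H2-O1 forms, H2-C2 breaks and S9-S6 breaks. C2-S9 rises to a double bond, and S6-O1 drops to a single bond. Two matters are open for us: the place of the transition state on the path, and the way the two bonds at H2 change relative to each other. We take them as we walk from the reactant end to the product end.

We need one convention for the whole board: read every energy as electronic energy at B3LYP-D3(BJ)/def2-SVP in the gas phase unless the sentence names something else, and every barrier as measured from the minimum at the reactant end of the path. For the bonds, the bond orders are of Wiberg's kind, in the IAO basis.

Our eyes go to H2, to its distance from O1 and its bond to C2, and to S9-S6. In the calculation, once 1% of the stretch of the path in which the bonds change lies behind, the electronic energy at B3LYP-D3(BJ)/def2-SVP in the gas phase has come to 3.2 kcal/mol above the minimum at the reactant end of the path; H2-O1 measures 1.95 Å (bond order 0.06), H2-C2 measures 1.11 Å (0.87), S9-S6 measures 2.31 Å (0.69).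

Where does the transition state lie? The transition state comes at 49% of the stretch of the path in which the bonds change. At that saddle point the climb comes out as a 13.8 kcal/mol barrier above the minimum at the reactant end of the path, in electronic energy at B3LYP-D3(BJ)/def2-SVP in the gas phase. Beside it we write a 24.5 kcal/mol barrier above the minimum at the reactant end of the path, in electronic energy at ωB97M-V/def2-TZVP//B3LYP-D3(BJ)/def2-SVP in the gas phase.

How far have the bond changes come at the saddle point? Judged by how far the bond changes have come at the transition state, 51% on average (under 40% early, over 60% late), the transition state is central; the per cent of the stretch says where it lies on the way, which is another measure.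

Now for H2 itself: do H2-C2 and H2-O1 change together, or one after the other? Along the path H2-C2 and H2-O1 change together. And how do these two stand at the saddle point? H2-C2 and H2-O1 are about equally far along at the transition state.

We look once more at H2-O1, H2-C2 and S9-S6, a step on along the path. There, once 50% of the stretch of the path in which the bonds change lies behind, the electronic energy at B3LYP-D3(BJ)/def2-SVP in the gas phase has come to 13.5 kcal/mol above the minimum at the reactant end of the path; H2-O1 measures 1.20 Å (bond order 0.49), H2-C2 measures 1.40 Å (0.39), S9-S6 measures 2.55 Å (0.42).

The point at 50% of that stretch is not the path's end: its energy stands 10.6 kcal/mol above the minimum at the product end of the path. Across the step the calculation finds a 2.9 kcal/mol reaction energy between the minima at the two ends of the path, in electronic energy at B3LYP-D3(BJ)/def2-SVP in the gas phase. Oxidised sulfur needs a larger basis than def2-SVP. With the geometries unchanged, a better level, ωB97M-V/def2-TZVP, gives this step a reaction energy of +14.0 kcal/mol.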